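A: How high is the barrier in this step?

B: Read the drawing first. `[Rh+2:2]<-1<-2<-3<-4(<-[cH]5[cH]1[cH]2[cH-]4[cH]35)([O:4]C(=[O:6])C)<-[n:3]1c2c(c(O)nc1-c1[cH:5]cccc1OCC)nnn2C1CCCC1>>[Rh+2:2]<-1<-2<-3<-45(<-[n:3]6c(-c7[c:5]5cccc7OCC)nc(c5nnn(C7CCCC7)c56)O)(<-[cH]5[cH-]4[cH]3[cH]1[cH]25)<-[O:4]=C(C)[OH:6]` The source of both geometries and energies is the neural network potential OrbMol v2.

A: What sits on the metal?

B: At the start Rh2 carries cyclopentadienyl and acetate. The acetate sits on Rh2 through O4. N3, a nitrogen of the six-membered ring fused to the triazole, holds the aryl ring on Rh2 as well. That aryl ring carries an ethoxy group on one side of its link and C5, with H5, on the other. A cyclopentyl group sits on the triazole.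

A: What does the step do?

B: The step is a carbon-hydrogen cleavage at rhodium in which a bound carboxylate takes the hydrogen. As drawn, Rh2-C5 and H5-O6 form, and C5-H5 breaks. At the start C5 touches Rh2, a contact that is not drawn. The start is the form with one arm of the carboxylate free, and the cost of reaching it from the chelate is left out. At the finish, a five-membered ring holds Rh2, N3 and C5, and acetic acid stays on Rh2 through O4.

A: Here is a blind forecast of the step. It was given the structures, the kind of step and a remark on the starting form, and no number.

B: The forecaster reasoned that the start was well prepared, with the ring nitrogen holding the aryl group on the metal and the costly opening of a chelating acetate already paid, so it looked for a modest climb. It judged that the positive charge and the plain ring without donating methyl groups made the metal electrophilic, which acidified H5 and favoured a concerted transfer. It counted the flat five-membered metallacycle as some strain that would add a little to the barrier, and it gave the distant ethoxy group only a minor role. For the overall energy it set the strong metal-aryl bond against acetic acid held through its carbonyl oxygen, a neutral ligand weaker than the anionic acetate in a charged complex, and it settled on a step slightly downhill. At the transition state it pictured a metal-carbon bond almost finished and a clearly stretched C5-H5 bond, with the hydrogen roughly midway or still nearer carbon.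

A: What did the calculation find?

B: The whole is a singly charged cation, computed without a counterion. OrbMol v2 imitates ωB97M-V/def2-TZVPD; a small network trained at this level on similar steps corrected the electronic energies. Zero-point energy is not part of the electronic energies, while a hydrogen moves in this step. Values are gas-phase electronic energy, measured from the starting minimum. The step comes with a 7.5 kcal/mol barrier. The path was traced from a single initial conformer. For the barrier the guess was 9.0 kcal/mol, 1.5 kcal/mol too high.

A: Where does the step end?

B: The second minimum sits 14.0 kcal/mol below the first. The guess for the end minus the start, -1.5 kcal/mol, came out 12.5 kcal/mol too high.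

A: What does the top look like?

B: Rh2-C5 moves from 2.57 Å at the outset to 2.20 Å at the top and to 2.01 Å at the finish. For Rh2-C5 at the transition state the guess came to 2.17 Å, 0.03 Å too short. C5-H5 moves from 1.08 Å at the outset to 1.28 Å at the top. On C5-H5 at the saddle point the forecaster said 1.35 Å, which is 0.07 Å too long. H5-O6 is 1.38 Å at the top and 0.98 Å at the finish. At the top the angle C5-H5-O6 comes to 168°.

A: And the other atoms around the metal?

B: At the top Rh2-O4 measures 2.06 Å; it is 2.03 Å at the outset and 2.15 Å at the finish. At the top the angle N3-Rh2-C5 is 77°, at the finish 78°. The angle O4-Rh2-C5 measures 100° at the top.

A: How far does the calculation reach?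

B: The remaining steps of the cycle were left out.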